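In the step `C/[CH:7]=[S+:3]/[O-:8].CC[C:1]#[C:5]C(=O)OC>>CC[C:1]1=[C:5](C(=O)OC)[O:8][S:3][C@H:7]1C`, how far along its path does the saddle point lie, and does that go with the other steps of its class?

Two bonds have to be made, C7-C1 and O8-C5, and no bond has to be broken outright. C7-S3 drops to a single bond. C1-C5 is a triple bond in the alkyne and a double bond in the product. S3-O8 is drawn as a single bond on both sides of the arrow. The step drawn here, read from left to right, is a 1,3-dipolar cycloaddition of a sulfine (a thiocarbonyl oxide) to an alkyne.

The sulfine is `C/[CH:7]=[S+:3]/[O-:8]`. Its carbon, C7, carries one methyl group and one hydrogen and is double-bonded to S3. S3 carries a formal positive charge and is singly bonded to O8, which carries a formal negative charge. So C7, S3 and O8 make up a chain of three atoms, with C7 and O8 at its ends.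

The alkyne is `CC[C:1]#[C:5]C(=O)OC`, and neither C1 nor C5 bears a hydrogen. C1 carries an ethyl group. C5 carries a methyl ester group, joined through its carbonyl carbon. The step as drawn joins C7 to the carbon with the ethyl group and O8 to the carbon with the ester group. The new bond C7-C1 therefore links two carbons that each carry an alkyl group.

The product is `CC[C:1]1=[C:5](C(=O)OC)[O:8][S:3][C@H:7]1C`. Its ring runs from C1 to C5, O8, S3 and C7 and back to C1, five ring atoms in all, with C1-C5 as the ring's double bond. C1 keeps the ethyl group. C5 keeps the ester group and now also holds O8, so one alkene carbon bears both the ring oxygen and the ester group. The oxygen in the ring is the sulfine's O8, and the two oxygens of the ester group stay as they were. S3 and O8 bear no formal charge in the product, and S3 has only its two ring neighbours. C7 keeps its methyl group and its hydrogen and is now a stereocentre, drawn with one configuration.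

At the saddle point, the reacting atoms C7, S3, O8, C5 and C1 form a ring of five atoms.

A bond's progress is the share made of its change in Wiberg bond order from end to end of the path; the energies, electronic, in the gas phase, at B3LYP-D3(BJ)/def2-SVP, count from the complex of the two partners. 20.0 kcal/mol up to the saddle point, -54.9 kcal/mol from end to end of the path. The saddle point in numbers: C7-C1 2.17 Å (bond order 0.38) and O8-C5 2.21 Å (bond order 0.26). There the two forming bonds have come 31% of their way on the mean; in its class, 405 steps computed alike, the median is 30% and eight of ten lie between 28% and 31%: this step lies at the upper edge of that span, within a point of its end. Cut in two at their median reaction energy, -57.5 kcal/mol, these steps stand so: the more downhill half has its saddle points at a median of 29%, the other half at 30%: within a point of each other: in this class the two halves do not part; this step is of the less downhill half. Its class beside two others computed alike, in the order of their median reaction energies; each gives that median and the median of how far the bonds have come at the saddle points: this step's class, 405 steps: -57.5 kcal/mol, 30%; a 1,3-dipolar cycloaddition of a diazo compound to an alkene, 657 steps: -23.3 kcal/mol, 34%; a loss of dihydrogen from a five-membered ring (a 1,4-elimination across the ring), 128 steps: +10.1 kcal/mol, 47%. Eight of ten or more of the steps of this step's class keep within 2 points of its median; allow for as much on a next step of the class. A basis as small as def2-SVP describes oxidised sulfur poorly. With the geometries unchanged, a better level, ωB97M-V/def2-TZVP, gives this step a barrier of 26.8 kcal/mol and a reaction energy of -46.2 kcal/mol. At ωB97M-V/def2-TZVP the median reaction energy for this step's class would be about -50 kcal/mol in place of -57.5 kcal/mol. At ωB97M-V/def2-TZVP the median reaction energy for the 1,3-dipolar cycloaddition of a diazo compound to an alkene would be about -31 kcal/mol in place of -23.3 kcal/mol.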